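Which bonds change in the step `COC[C:7]#[N+:2][S-:6].FC(F)(F)[N:3]=[CH2:5]>>COC[C:7]1=[N:2][S:6][CH2:5][N:3]1C(F)(F)F`, how far have they come at the transition state, and how high is the barrier?

Partner A is `COC[C:7]#[N+:2][S-:6]`, which bears N2, S6 and C7, and partner B is `[CH2:5]=[N:3]C(F)(F)F`, which bears N3 and C5. In partner A, C7 bears a methoxymethyl group and is triply bonded to N2, which carries a formal positive charge. S6 stands at the far end of that chain, bonded to N2 alone, and carries a formal negative charge. In partner B, the trifluoromethyl group sits on N3, and C5 is a bare methylene end; the two atoms share a double bond. The drawing joins C7 to N3 and S6 to C5, so a ring closes. The product as drawn holds a five-membered ring. Two bonds form, C7-N3 and S6-C5, and no bond breaks. N3-C5 drops to a single bond, and C7-N2 drops to a double bond.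

The step drawn here, read from left to right, is a 1,3-dipolar cycloaddition of a nitrile sulfide to an imine.

How long are the two new contacts at the saddle point, and how far has each come? The charges are IAO charges and the bond orders are of Wiberg's kind, in the IAO basis. The optimised structure has 2.18 Å for C7-N3 and 2.50 Å for S6-C5 at the transition state. The finished ring shows a C7-N3 distance of 1.44 Å at the product end of the path and an S6-C5 distance of 1.85 Å. In terms of bond order, C7-N3 has covered 25% of the way to its product bond order at the transition state, and S6-C5 has covered 37% of the way to its product bond order. The two old multiple bonds stand at C7-N2 with a bond order of 2.26 and N3-C5 with a bond order of 1.55. Where, then, does this point lie between the two ends? On average the two forming bonds stand at 31% of their change in bond order, and the transition state is early. The calculation also settles the shape of the path: the path runs in one stage.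

Which partner gives electrons on the way there? Partner A has given up 0.16 e of charge at the transition state, and partner B has taken up 0.16 e of charge at the transition state. The sulfur end of partner A carries -0.11 e on S6 at the reactant end of the path and 0.04 e on S6 at the transition state.

How high is the barrier? Unless the sentence names something else, read every energy as electronic energy at B3LYP-D3(BJ)/def2-SVP in the gas phase and every barrier as measured from the separated molecules. The calculation arrives at a barrier of -4.0 kcal/mol above the separated molecules, in electronic energy at B3LYP-D3(BJ)/def2-SVP in the gas phase.

The same saddle point has a barrier of 7.8 kcal/mol above the complex of the two partners, in electronic energy at B3LYP-D3(BJ)/def2-SVP in the gas phase. Counted from the complex of the two partners the barrier in electronic energy at B3LYP-D3(BJ)/def2-SVP in the gas phase is 11.8 kcal/mol higher than counted from the separated molecules. The depth of the complex is no sharp number here: in a double-zeta basis close partners borrow each other's basis functions, and that lowers both the complex and the transition state by a few kcal/mol against the separated molecules.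

The minus sign means that the saddle point lies below the separated molecules, which first bind to the complex.

What does it cost to bring each partner into its shape at the saddle point? The electronic distortion energy of partner B at B3LYP-D3(BJ)/def2-SVP in the gas phase, 6.5 kcal/mol, is smaller than that of partner A, 15.5 kcal/mol. Against these costs stands an electronic interaction energy of -26.0 kcal/mol between the two distorted partners at the transition state at B3LYP-D3(BJ)/def2-SVP in the gas phase.

Where does the step end? The ring product stands at a -44.9 kcal/mol reaction energy between the separate, relaxed molecules of the two sides, in electronic energy at B3LYP-D3(BJ)/def2-SVP in the gas phase.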